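A: The reaction as drawn is `Oc1cccc(OCC2CC2)c1-c1nc(N)c(c(C2CCNCC2)c1)[C:7]#[CH:4].c1c([N:6]=[N+:2]=[N-:5])ccc(c1)OC>>[n:2]1[n:5][c:7](-c2c(C3CCNCC3)cc(-c3c(cccc3OCC3CC3)O)nc2N)[cH:4][n:6]1-c1ccc(cc1)OC`. C4 carries only its hydrogen, and C7 carries the pyridine ring of the substrate.

B: What stands beside that ring position?

A: The amino group stands on one neighbouring ring carbon and the piperidine ring on the other. The phenol ring with its cyclopropylmethoxy group stands elsewhere on the pyridine ring.

B: And on the anisyl azide?

A: N6 bears the methoxyphenyl ring. N5, at the other tip of the azide, bears no group.

B: Which bonds have to form, and which have to break?

A: C4-N6 and C7-N5 form, and the drawing shows no bond breaking. The product holds a new five-membered ring. In the reactants C4-C7 is drawn as a triple bond, while N6-N2 and N2-N5 are drawn as double bonds.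

B: The reaction is a cycloaddition of an azide to a terminal alkyne that gives the 1,4-triazole.

A: Then the open questions concern the saddle point. Do C4-N6 and C7-N5 have equal lengths there, or is one shorter?

B: C4-N6 in the transition structure, 2.08 Å, is shorter than C7-N5, 2.20 Å.

A: And in the finished ring?

B: The computed structure shows C4-N6 of length 1.35 Å at the product end of the path and C7-N5 measuring 1.36 Å at the path's end.

A: What does the bonding look like at the transition state?

B: Charges and Wiberg bond orders were taken from GFN2-xTB. The forming bonds show C4-N6 with a bond order of 0.27 at the saddle and C7-N5 with a bond order of 0.24. The bonds of the alkyne and the azide show C4-C7 with a bond order of 2.50, N6-N2 with a bond order of 1.43 and N2-N5 with a bond order of 2.08.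

A: Which partner gives electrons?

B: The substrate has given up electron density at the transition state, and the anisyl azide has taken up electron density at the transition state.

A: How high does the barrier lie?

B: Barriers count from the two partners' complex, as gas-phase electronic energy. Behind both geometries and energies stands OrbMol v2 (a neural network potential). The potential was built to copy ωB97M-V with def2-TZVPD. A small network taught on like steps at the potential's target DFT level corrected geometries and energies alike. The climb comes out as a 28.3 kcal/mol barrier. The start is one located arrangement of the partners, in one conformer, which need not be the lowest.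

A: And the product side?

B: The calculation gives a -61.4 kcal/mol reaction energy, from start to end of the path.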